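`Fc1ccc([C:8]#[N+:2][CH2-:4])cc1.FC[C:5]#[CH:7]>>FC[C:5]1=[CH:7][C:8](c2ccc(F)cc2)=[N:2][CH2:4]1`

`Fc1ccc([C:8]#[N+:2][CH2-:4])cc1.FC(F)C[C:5]#[CH:7]>>Fc1ccc([C:8]2=[N:2][CH2:4][C:5](CC(F)F)=[CH:7]2)cc1`

One class holds both reactions shown: taken from left to right as drawn, either one is a 1,3-dipolar cycloaddition of a nitrile ylide to an alkyne.

One substituent separates the two alkynes: where the fluoro member has a fluorine atom on the methylene carbon attached to C5, the difluoromethyl member has a difluoromethyl group on that same carbon. On the left-hand side of each reaction stand two molecules. One is the nitrile ylide, identical in both members: a chain of C8, N2 and C4 with a fluorophenyl ring on C8, a formal positive charge on N2 and a formal negative charge on the methylene end C4. The other is a terminal alkyne, whose triple bond joins C5 to C7, with hydrogen on C7 and the substituted methylene carbon on C5. On the right-hand side stands one molecule, with a five-membered ring and no formal charges. Its ring atoms are C4, N2, C8, C7 and C5. Two bonds form, C8-C7 and C4-C5, and the ring closes through them. No bond between two atoms is gone from the drawing in either member, but two multiple bonds are reduced by one: C7-C5, triple on the left, is double on the right, and C8 and N2, triply bonded on the left, are doubly bonded on the right. On both sides the changed group stands on the methylene carbon attached to C5, one atom removed from C5 itself.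

The same structures, those optimised in the gas phase, are used in both media; neither the kind of energy nor the level changes: each number is an electronic reaction energy at B3LYP-D3(BJ)/def2-SVP; lower means more negative or less positive, and a lower member is named only where the two differ by more than 1.0 kcal/mol; for both members the reaction energy is taken between the separate, relaxed molecules of the two sides, right-hand side less left-hand side.

In the gas phase the reaction energy of the fluoro member is -96.0 kcal/mol and that of the difluoromethyl member -94.9 kcal/mol, so that the fluoro member lies 1.1 kcal/mol lower.

Taken in a conductor-like polarizable continuum model of acetonitrile, the reaction energy is -95.4 kcal/mol in the fluoro member's case and -94.1 kcal/mol in the difluoromethyl member's: the fluoro member is lower in reaction energy by 1.3 kcal/mol.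

The difference, the difluoromethyl member's reaction energy less the fluoro member's, is itself a reaction energy: that of a formal exchange, the difluoromethyl member's reaction run forwards and the fluoro member's run backwards.

The step from the gas phase to the conductor-like model of acetonitrile changes the reaction energy of the fluoro member by +0.6 kcal/mol and that of the difluoromethyl member by +0.8 kcal/mol; the difference reads +1.1 kcal/mol in the gas phase and +1.3 kcal/mol in the conductor-like model of acetonitrile and so changes by 0.2 kcal/mol.

Within the class (330 counted pairs from 305 reactions), signs aside, the median is 1.0 kcal/mol for a reaction energy's shift and 0.3 kcal/mol for a difference's change, and 0.6 kcal/mol bounds the change in eight pairs out of ten; 193 pairs can be ranked in the gas phase, and in the conductor-like model of acetonitrile the ranking is unchanged in 177, reversed in none and lost, as too close, in 16; this pair was itself counted for the class.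

In the case of one more pair from this class, take the difference as it stands in the gas phase and use that value in the conductor-like model of acetonitrile: eight pairs out of ten stay within 0.6 kcal/mol; of the 193 ranked pairs the ranking survives in 177; a difference changes by 0.3 kcal/mol in the median, a reaction energy on its own shifts by 1.0 kcal/mol: at least twice as much; the accuracy of the continuum model is not what these counts test.

In this pair the difference changes by 0.2 kcal/mol, within the rule's 0.6 kcal/mol; the fluoro member stays the lower member, in the gas phase and in the conductor-like model of acetonitrile.

How often such an estimate holds was counted on some computed cases of the class; for further cases it may hold less often.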